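Let us start with the bonds, and you can check each one against the labels in `[H]/N=[C:1](/N)[CH2:3][C:4](C)(N)[NH2:5]>>C[C:4](N)=[CH2:3].N=[C:1](N)[NH2:5]`. C1-N5 forms. C3-C1 breaks, and C4-N5 breaks as well. C4-C3, drawn single in the reactant, rises to a double bond in the product. That is the whole ledger: one new bond, two bonds lost, one bond that changes its order.

What does this do to the molecule? Look at the reactant `[H]/N=[C:1](/N)[CH2:3][C:4](C)(N)[NH2:5]`. C1 is the amidine carbon, and it carries an imine nitrogen and an amino group. C3 is the methylene group that links C1 to C4. C4 carries a methyl group and two amino groups, and N5 is one of those two. In the step, N5 passes from C4 to C1, and C1 lets go of C3. You end up with two fragments: `[CH2:3]=[C:4](C)N`, which keeps C3 and C4, and `N=[C:1](N)[NH2:5]`, in which C1 now holds three nitrogen atoms.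

Which atoms take part at the saddle point? C1, C3, C4 and N5, and there the reacting atoms form a ring of four atoms.

Now you need an energy, and an energy always belongs to some level. Here is our convention: the level is B3LYP-D3(BJ)/def2-SVP in the gas phase and the energies are given in electronic energy, unless something else is named; a barrier is counted from the minimum at the reactant end of the path. The saddle point and the minima on both sides of it were optimised at that level, and every other level you meet below is a single point on those structures.

How high is the barrier at the geometry's own level, and where does the path end? For the climb, the computed value is a barrier in electronic energy above the minimum at the reactant end of the path at B3LYP-D3(BJ)/def2-SVP in the gas phase that comes to 62.6 kcal/mol. From one end of the path to the other you find a 2.8 kcal/mol reaction energy in electronic energy between the minima at the two ends of the path at B3LYP-D3(BJ)/def2-SVP in the gas phase.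

What does the dispersion term contribute? Take it away and you have a barrier in electronic energy above the minimum at the reactant end of the path at B3LYP/def2-SVP//B3LYP-D3(BJ)/def2-SVP in the gas phase that comes to 63.2 kcal/mol. Put as a shift, at B3LYP-D3(BJ)/def2-SVP, in electronic energy, the D3(BJ) dispersion term moves the barrier, counted from the minimum at the reactant end of the path, by 0.7 kcal/mol, which counts as about the same.

Next in line is a level with another basis set. What barrier does it give you? The single points yield a barrier in electronic energy above the minimum at the reactant end of the path at M06-2X/def2-TZVP//B3LYP-D3(BJ)/def2-SVP in the gas phase that comes to 67.7 kcal/mol. Against our starting level, going from B3LYP-D3(BJ)/def2-SVP to M06-2X/def2-TZVP//B3LYP-D3(BJ)/def2-SVP, in electronic energy in the gas phase, raises the barrier, counted from the minimum at the reactant end of the path, by 5.1 kcal/mol. For the two ends of the path, the same single points leave a 5.5 kcal/mol reaction energy in electronic energy between the minima at the two ends of the path at M06-2X/def2-TZVP//B3LYP-D3(BJ)/def2-SVP in the gas phase.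

One level remains. Its single points come out with a barrier in electronic energy above the minimum at the reactant end of the path at ωB97M-V/def2-TZVP//B3LYP-D3(BJ)/def2-SVP in the gas phase that comes to 66.2 kcal/mol. The ends of the path are separated by a 6.3 kcal/mol reaction energy in electronic energy between the minima at the two ends of the path at ωB97M-V/def2-TZVP//B3LYP-D3(BJ)/def2-SVP in the gas phase. And the shift of the barrier? Here going from B3LYP-D3(BJ)/def2-SVP to ωB97M-V/def2-TZVP//B3LYP-D3(BJ)/def2-SVP, in electronic energy in the gas phase, raises the barrier, counted from the minimum at the reactant end of the path, by 3.6 kcal/mol.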